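`N#C[C:1]1=[C:2](F)[C@@H:6]2O[C@H:8]1[CH:5]=[CH:7]2`

How does this oxygen-bridged bicycle come apart, and how high is the climb?

Start with what the drawing gives you. C1 carries the cyano group, C2 carries the fluorine, and a double bond joins those two carbons. C6 and C8 are the bridgehead carbons. Each bears a hydrogen and each is bonded to the bridging oxygen. C6 is bonded to C2, and C8 is bonded to C1. The other double bond joins C5 and C7, with C5 attached to C8 and C7 attached to C6. Here is the step as drawn: `N#C[C:1]1=[C:2](F)[C@@H:6]2O[C@H:8]1[CH:5]=[CH:7]2>>N#C[C:1]#[C:2]F.o1[cH:6][cH:7][cH:5][cH:8]1`. The step drawn here, read from left to right, is a retro-Diels-Alder loss of an alkyne from a 7-oxanorbornadiene to a furan. Two bonds break, C6-C2 and C8-C1. On the right of the arrow, C1 and C2 share a triple bond in the alkyne, while C5, C6, C7 and C8 sit with the oxygen in the furan ring.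

Before any numbers, here is what a forecaster expected from these structures. The forecaster reasoned that the step should be uphill overall because a double bond would become a triple bond and two sigma bonds would be lost. It reasoned that an uphill step should have a late transition state with both breaking bonds already long. The forecaster judged the height of the barrier from the cost of breaking two carbon-carbon sigma bonds in one concerted move. The forecaster argued that the cyano group on C1 should stabilise developing radical or anionic character better than the fluorine on C2. It concluded that C8-C1 should stretch first and that C6-C2 should lag behind. The forecaster pictured one concerted transition state and no intermediate on the path.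

Now to the calculation. Unless the sentence names something else, read every energy as electronic energy at B3LYP-D3(BJ)/def2-SVP in the gas phase and every barrier as measured from the minimum at the reactant end of the path. By bond order is meant the Wiberg bond order in the IAO basis.

Watch C6-C2 and C8-C1 along the path: at 1% of the stretch of the path in which the bonds change, the electronic energy at B3LYP-D3(BJ)/def2-SVP in the gas phase is 8.2 kcal/mol above the minimum at the reactant end of the path, with C6-C2 at 1.54 Å (bond order 0.94), C8-C1 at 1.72 Å (0.84).

Where does the transition state lie? The transition state lies at 69% of the stretch of the path in which the bonds change. As to what that position amounts to, the blind forecast that the transition state would be late holds: judged by how far the bond changes have come at the transition state, 64% on average (under 40% early, over 60% late), the transition state is late; the per cent of the stretch says where it lies on the way, which is another measure.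

How high is that saddle point? The climb comes out as a barrier that comes to 46.9 kcal/mol in electronic energy above the minimum at the reactant end of the path at ωB97M-V/def2-TZVP//B3LYP-D3(BJ)/def2-SVP in the gas phase. Beside it stands a barrier that comes to 35.7 kcal/mol in electronic energy above the minimum at the reactant end of the path at B3LYP-D3(BJ)/def2-SVP in the gas phase. The blind forecast of 30.0 kcal/mol for the barrier in electronic energy above the minimum at the reactant end of the path at B3LYP-D3(BJ)/def2-SVP in the gas phase was 5.7 kcal/mol too low.

Do the two bonds change together or one after the other? The blind forecast that C8-C1 would change before C6-C2 along the path holds: along the path C6-C2 lags behind C8-C1. In the calculation, C8-C1 is half changed at 31% of the stretch of the path in which the bonds change. Likewise, C6-C2 is half changed at 72% of that stretch. Concerning the shape of the path, the blind forecast that the path would run in one stage holds: the path has a single stage.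

Return to C6-C2 and C8-C1: at 97% of the stretch of the path in which the bonds change, the electronic energy at B3LYP-D3(BJ)/def2-SVP in the gas phase is 27.5 kcal/mol above the minimum at the reactant end of the path, with C6-C2 at 2.39 Å (bond order 0.10), C8-C1 at 3.03 Å (0.03).

The path goes on beyond the point at 97% of that stretch: the energy there is still 7.2 kcal/mol above the minimum at the product end of the path. The calculation gives a reaction energy of 20.3 kcal/mol in electronic energy between the minima at the two ends of the path at B3LYP-D3(BJ)/def2-SVP in the gas phase.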